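`Clc1ccccc1/[CH:4]=[CH:1]/[CH2:7][B:3]1OCCO1`

In the reactant, an ortho-chlorophenyl ring sits on C4 and a boron atom, B3, sits on C7, and these two carbons stand at the two ends of the three-carbon chain C4, C1, C7. The reaction as drawn is `Clc1ccccc1/[CH:4]=[CH:1]/[CH2:7][B:3]1OCCO1>>Clc1ccccc1[C@H:4]([CH:1]=[CH2:7])[B:3]1OCCO1`. The step drawn here, read from left to right, is a 1,3-borotropic shift of an allylboron compound. C4 and C1 each carry one hydrogen and are joined by a double bond, drawn trans, with the benzene ring on C4 and C7 on C1 lying on opposite sides of it. C7 is a methylene carbon bonded to C1 and to B3. Besides C7, boron B3 holds two oxygen atoms. These belong to a five-membered ring of one boron, two oxygens and two methylene carbons, and that ring keeps all its bonds in the step. The chlorine stands on the benzene carbon next to the one bonded to C4, and the benzene ring also keeps all its bonds. Reactant and product are isomers, and the changes all lie among the four atoms B3, C7, C1 and C4. The B3-C7 bond breaks, and the new bond B3-C4 forms. The C1-C4 bond drops to a single bond, and the C7-C1 bond rises to a double bond. New in the product is a terminal vinyl group made of C1 and C7, with C7 now bearing two hydrogens and no boron. C4 now bears the chlorophenyl ring, one hydrogen, B3 and C1, four different groups, and it is drawn as a stereocentre of one defined configuration. Geometries from B3LYP-D3(BJ)/def2-SVP; on them electronic energies in the gas phase, barriers from the reactant at its lowest located minimum. Between M06-2X/def2-TZVP and ωB97M-V/def2-TZVP this step's barrier moves by +1.5 kcal/mol: from 38.8 kcal/mol to 40.3 kcal/mol. The 47 steps of its class computed alike show +1.5 kcal/mol in the median for that change, eight of ten between +1.2 kcal/mol and +1.7 kcal/mol: this step lies inside that span. For a next step of this class computed alike: add the class's median to the barrier at M06-2X/def2-TZVP and allow for 0.3 kcal/mol: so near the sum came to the barrier at ωB97M-V/def2-TZVP in eight of ten or more of these steps. For this step too the sum came within the allowance: 40.3 kcal/mol, 0.0 kcal/mol from its barrier at ωB97M-V/def2-TZVP.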